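`FC(F)[C:2]#[N+:7][S-:8].CN(c1ccccc1)[C:5]#[N:1]>>CN(c1ccccc1)[c:5]1[s:8][n:7][c:2](C(F)F)[n:1]1`

`FC(F)[C:2]#[N+:7][S-:8].CCN(C)[C:5]#[N:1]>>CCN(C)[c:5]1[s:8][n:7][c:2](C(F)F)[n:1]1`

The two reactions shown share their class: either one, taken from left to right as drawn, is a 1,3-dipolar cycloaddition of a nitrile sulfide to a cyano group.

One group separates the two reactions: the phenyl member has a phenyl ring on the nitrogen that carries the cyano group, and the ethyl member has an ethyl group there. On the left-hand side of each stand two separate molecules. One is the nitrile sulfide, with a difluoromethyl group on C2, a triple bond C2-N7, a positive charge on N7 and a negative charge on S8. The other is the cyano compound, with its triple bond N1-C5 and with C5 bonded to the amine nitrogen, which also bears a methyl group. On the right-hand side stands one molecule, built on a five-membered ring with two nitrogens, one sulfur and two carbons. The ring runs S8, N7, C2, N1, C5 and closes back on S8. Two bonds form: C2-N1 and S8-C5. No bond between labelled atoms is gone, and the formal charges on N7 and S8 are absent from the right-hand side. C2-N7 and N1-C5, triple on the left-hand side, are ring bonds on the right-hand side. The changed group stands on the amine nitrogen on both sides: that nitrogen holds the cyano carbon C5 on the left-hand side and the ring carbon C5 on the right-hand side. In the phenyl member and the ethyl member alike, the group is one atom removed from C5.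

The level B3LYP-D3(BJ)/def2-SVP and electronic energy are common to the four reaction energies; reaction energies are ranked with their signs, the more negative being the lower, and not ranked at 1.0 kcal/mol or less apart; one definition serves both members: right-hand side less left-hand side, taken between the separate, relaxed molecules of the two sides; in the solvent model no structure is relaxed again: reactants and products stand as optimised in the gas phase.

In the gas phase the reaction energy of the phenyl member is -65.4 kcal/mol and that of the ethyl member -68.5 kcal/mol; the two differ by 3.1 kcal/mol, with the ethyl member the lower.

For the reaction energy in a conductor-like polarizable continuum model of toluene the calculation returns -63.2 kcal/mol for the phenyl member and -66.2 kcal/mol for the ethyl member; the ethyl member's reaction energy is the lower of the two, by 3.0 kcal/mol.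

The difference, the ethyl member's reaction energy less the phenyl member's, is what a formal exchange would cost or give: the ethyl member's reaction forwards together with the phenyl member's backwards.

The phenyl member's reaction energy shifts by +2.2 kcal/mol between the gas phase and the conductor-like model of toluene; the ethyl member's shifts by +2.3 kcal/mol; the difference was -3.1 kcal/mol and becomes -3.0 kcal/mol: a change of 0.1 kcal/mol.

Within the class (40 counted pairs from 30 reactions), the median sizes are 2.3 kcal/mol for the shift of a reaction energy and 0.7 kcal/mol for the change of a difference; in eight pairs out of ten the change stays at 1.6 kcal/mol or less; a lower member can be named in the gas phase in 32 pairs: in the conductor-like model of toluene the same member is lower in 30, the other in none, and the call is too close in 2; this pair is one of the pairs counted for the class.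

Looking ahead to the next pair of this class, take the difference in the conductor-like model of toluene to be its value in the gas phase: within 1.6 kcal/mol of that value eight times out of ten; in 30 of the 32 ranked pairs the lower member stays the same; single reaction energies are shifted at least twice as much, 2.3 kcal/mol against 0.7 kcal/mol in the median; what is measured is the change of medium, not the error of the continuum model.

For this pair the rule is off by 0.1 kcal/mol, a miss within the 1.6 kcal/mol that covers eight pairs in ten; and the ethyl member keeps the lower reaction energy from the gas phase to the conductor-like model of toluene.

How often such an estimate holds was counted on some computed cases of the class; for further cases it may hold less often.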